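`CC[N:6]=[N+:5]=[N-:3].N#C[C:7](C#N)=[CH2:4]>>CC[N:6]1[N:5]=[N:3][CH2:4][C:7]1(C#N)C#N`
`CSc1ccc([N:6]=[N+:5]=[N-:3])cc1.N#C[C:7](C#N)=[CH2:4]>>CSc1ccc([N:6]2[N:5]=[N:3][CH2:4][C:7]2(C#N)C#N)cc1`

The two reactions drawn here belong to one class: read from left to right, each is a 1,3-dipolar cycloaddition of an azide to an alkene.

Both the ethyl member and the 4-(methylthio)phenyl member use the same alkene, `[CH2:4]=[C:7](C#N)C#N`: C7 carries two cyano groups, and C4 is a bare methylene end, joined to C7 by the double bond. Both also bring an azide, a chain of three nitrogens. N6 carries the substituent, N5 is the middle atom with the formal plus charge, and N3 is the end atom with the formal minus charge.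

Two bonds form in both reactions: N6-C7 and N3-C4. As drawn, no bond breaks. N6-N5 drops to a single bond, and C7-C4 drops to a single bond.

The one change is the group on N6. In the ethyl member it is an ethyl group, bonded to N6 through its methylene carbon. In the 4-(methylthio)phenyl member it is a benzene ring bonded to N6 through a ring carbon, with a methylthio group on the opposite ring carbon. N6 gains a bond in both reactions, so the varied group sits directly on a reacting atom.

Each product is a triazoline, a five-membered ring of N6, N5, N3, C4 and C7, with N5 and N3 joined by a double bond. C7 keeps both cyano groups, C4 is now a ring methylene, and N6 keeps its group.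

Electronic energy and the gas phase apply to every barrier here; no structure is optimised anew for either level: the geometries are those of B3LYP-D3(BJ)/def2-SVP; at 1.0 kcal/mol or less a gap counts as too close to call; either member's barrier starts from the separated molecules.

The ethyl member's barrier stands at 9.8 kcal/mol and the 4-(methylthio)phenyl member's at 9.0 kcal/mol at B3LYP-D3(BJ)/def2-SVP: the two lie 0.8 kcal/mol apart, too close to call.

At B3LYP-D3(BJ)/def2-TZVP one finds a barrier of 14.1 kcal/mol for the ethyl member and of 12.5 kcal/mol for the 4-(methylthio)phenyl member; the 4-(methylthio)phenyl member's is the lower by 1.6 kcal/mol.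

The change from B3LYP-D3(BJ)/def2-SVP to B3LYP-D3(BJ)/def2-TZVP moves the ethyl member's barrier by +4.3 kcal/mol and the 4-(methylthio)phenyl member's by +3.5 kcal/mol; the 4-(methylthio)phenyl member's barrier less the ethyl member's makes a gap of -0.8 kcal/mol before the change and of -1.6 kcal/mol after, a move of 0.8 kcal/mol.

For the 648 pairs counted in this class, which 640 reactions make up, a gap moves by 0.5 kcal/mol in the median where a barrier moves by 4.1 kcal/mol (sizes alone), and by 1.0 kcal/mol or less in eight pairs of ten; among the 382 pairs with a called gap at B3LYP-D3(BJ)/def2-SVP the order is the same at B3LYP-D3(BJ)/def2-TZVP for 316, the other way round for none and too close to call for 66; this pair is one of those counted.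

Should a further pair of this class come up, the gap at B3LYP-D3(BJ)/def2-TZVP is estimated as the gap at B3LYP-D3(BJ)/def2-SVP, plus or minus 1.0 kcal/mol in eight cases of ten; a single barrier is another matter: its median move, 4.1 kcal/mol, is at least twice the gap's, 0.5 kcal/mol; what is counted is what the change of level does to a pair's gap, not the error of either level.

Worked on this pair: a move of 0.8 kcal/mol, within the allowance of 1.0 kcal/mol; the order of the two is too close to call at B3LYP-D3(BJ)/def2-SVP and called at B3LYP-D3(BJ)/def2-TZVP, with the 4-(methylthio)phenyl member the lower.

How often such an estimate holds was counted on some computed cases of the class; for further cases it may hold less often.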